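`Cc1ccc([N+:6](=[CH2:7])[CH-:2]/[CH:4]=[CH:1]/C)cc1>>Cc1ccc([N:6]2[CH2:7][C@@H:1](C)[CH:4]=[CH:2]2)cc1`

`C/[CH:1]=[CH:4]/[CH-:2][N+:6](c1ccc(C#N)cc1)=[CH2:7]>>C[C@H:1]1[CH2:7][N:6](c2ccc(C#N)cc2)[CH:2]=[CH:4]1`

Taken from left to right as drawn, each of the two reactions is a 1,5-electrocyclisation of a C-vinyl azomethine ylide.

One change separates the two structures: the aryl group on N6 carries a methyl group in the 4-methylphenyl member and a cyano group in the 4-cyanophenyl member, in each case at the ring carbon opposite N6. That aryl group stands on N6 on both sides of the arrow, so it sits directly on an atom whose bonds change, while the methyl or cyano group lies across the benzene ring from that atom. The left-hand side of each reaction is an open chain of five atoms, C7, N6, C2, C4 and C1, with double bonds at N6-C7 and C4-C1, a formal positive charge on N6 and a formal negative charge on C2. The right-hand side is a five-membered ring of N6, C7, C1, C4 and C2, with both formal charges gone. For both members, the new bond is C7-C1, which closes the ring. N6-C7 drops to a single bond, and C4-C1 drops to a single bond. C2-C4 rises to a double bond.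

The four reaction energies are electronic energies, computed at B3LYP-D3(BJ)/def2-SVP; for both members the reaction energy is taken between the reactant and the product, each at its lowest located minimum, right-hand side less left-hand side; lower means further towards the negative; at 1.0 kcal/mol or less apart, two reaction energies are too close to call; reactants and products keep their gas-phase structures, and the solvent model is applied to these in a single-point calculation.

The 4-methylphenyl member has a reaction energy of -40.7 kcal/mol in the gas phase, the 4-cyanophenyl member one of -45.1 kcal/mol; the 4-cyanophenyl member's reaction energy is the lower of the two, by 4.4 kcal/mol.

The 4-methylphenyl member's reaction energy in a conductor-like polarizable continuum model of acetonitrile amounts to -40.7 kcal/mol, the 4-cyanophenyl member's to -46.5 kcal/mol; the 4-cyanophenyl member's reaction energy is the lower of the two, by 5.8 kcal/mol.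

The difference, the 4-cyanophenyl member's reaction energy less the 4-methylphenyl member's, is itself a reaction energy: that of a formal exchange, the 4-cyanophenyl member's reaction run forwards and the 4-methylphenyl member's run backwards.

The 4-methylphenyl member's reaction energy shifts by 0.0 kcal/mol between the gas phase and the conductor-like model of acetonitrile; the 4-cyanophenyl member's shifts by -1.4 kcal/mol: the difference goes from -4.4 kcal/mol to -5.8 kcal/mol, a change of 1.4 kcal/mol.

The count for this class covers 154 pairs built from 112 reactions: the median shift of a reaction energy is 1.5 kcal/mol in size, the median change of a difference 0.7 kcal/mol; eight in ten differences change by 1.6 kcal/mol or less; for the 132 pairs that can be ranked in the gas phase, the ranking in the conductor-like model of acetonitrile is the same in 118, reversed in 1 and too close to call in 13; this pair is one of the pairs counted for the class.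

On a further pair from this class, no correction is applied: the difference in the gas phase is taken over in the conductor-like model of acetonitrile, and eight times out of ten that misses by 1.6 kcal/mol or less; in 118 of the 132 ranked pairs the lower member stays the same; one reaction energy alone shifts by 1.5 kcal/mol in the median, at least double the 0.7 kcal/mol of a difference; the accuracy of the continuum model is not what these counts test.

This pair's own difference changes by 1.4 kcal/mol between the two settings, within the rule's 1.6 kcal/mol; in the gas phase as in the conductor-like model of acetonitrile, the lower reaction energy belongs to the 4-cyanophenyl member.

How often such an estimate holds was counted on some computed cases of the class; for further cases it may hold less often.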